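`COC(=O)[C:7]1=[C:4](c2cccc(Cl)c2)[CH2:1][O:9][C:6](=O)[CH2:3]1`

The question: what number is "the barrier" of the step drawn below, and how many numbers can carry that name?

C7 carries the methyl ester group and C4 the chlorophenyl group, and a double bond joins these two atoms. C1 is a methylene group between C4 and the ring oxygen O9. C3 is a methylene group between C7 and the carbonyl carbon C6. The ring has six atoms. The step as drawn is `COC(=O)[C:7]1=[C:4](c2cccc(Cl)c2)[CH2:1][O:9][C:6](=O)[CH2:3]1>>COC(=O)[C:7]([C:4](c1cccc(Cl)c1)=[CH2:1])=[CH2:3].O=[C:6]=[O:9]`. C3-C6 and C1-O9 break, and C6 leaves with O9 in carbon dioxide. C3-C7 rises to a double bond, C4-C1 rises to a double bond, O9-C6 rises to a double bond, and C7-C4 drops to a single bond. As drawn, from left to right, this step is a retro-hetero-Diels-Alder loss of carbon dioxide from a 3,6-dihydro-2-pyranone to a diene.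

How high is the saddle point between these two ends? Which kind of energy is meant when someone names the barrier? From which zero does the count start?

The level is ωB97M-V/def2-TZVP//B3LYP-D3(BJ)/def2-SVP in the gas phase and the energies are given in electronic energy, unless something else is named; a barrier is counted from the reactant at its lowest located minimum. The step faces a 49.1 kcal/mol barrier in electronic energy above the reactant at its lowest located minimum at ωB97M-V/def2-TZVP//B3LYP-D3(BJ)/def2-SVP in the gas phase.

Going one term further, the step has a 46.4 kcal/mol barrier in electronic energy with zero-point energy above the reactant at its lowest located minimum at ωB97M-V/def2-TZVP//B3LYP-D3(BJ)/def2-SVP in the gas phase. Going from electronic energy to electronic energy with zero-point energy at B3LYP-D3(BJ)/def2-SVP in the gas phase lowers the barrier, counted from the reactant at its lowest located minimum, by 2.6 kcal/mol.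

The enthalpy of activation is the enthalpy of the saddle point minus the enthalpy of the reactant. The calculation arrives at a 46.6 kcal/mol barrier in enthalpy above the reactant at its lowest located minimum at ωB97M-V/def2-TZVP//B3LYP-D3(BJ)/def2-SVP in the gas phase. Going from electronic energy to enthalpy at B3LYP-D3(BJ)/def2-SVP in the gas phase lowers the barrier, counted from the reactant at its lowest located minimum, by 2.5 kcal/mol.

Next, the step has a 46.3 kcal/mol barrier in free energy (harmonic, 1 atm) above the reactant at its lowest located minimum at ωB97M-V/def2-TZVP//B3LYP-D3(BJ)/def2-SVP in the gas phase. Going from electronic energy to free energy (harmonic, 1 atm) at B3LYP-D3(BJ)/def2-SVP in the gas phase lowers the barrier, counted from the reactant at its lowest located minimum, by 2.8 kcal/mol.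

Beside this stands a 46.3 kcal/mol barrier in free energy (low modes after Grimme, 1 atm) above the reactant at its lowest located minimum at ωB97M-V/def2-TZVP//B3LYP-D3(BJ)/def2-SVP in the gas phase. Going from electronic energy to free energy (low modes after Grimme, 1 atm) at B3LYP-D3(BJ)/def2-SVP in the gas phase lowers the barrier, counted from the reactant at its lowest located minimum, by 2.7 kcal/mol.

Then the step has a 46.3 kcal/mol barrier in free energy (harmonic, 1 M) above the reactant at its lowest located minimum at ωB97M-V/def2-TZVP//B3LYP-D3(BJ)/def2-SVP in the gas phase. Beside it stands a 46.3 kcal/mol barrier in free energy (low modes after Grimme, 1 M) above the reactant at its lowest located minimum at ωB97M-V/def2-TZVP//B3LYP-D3(BJ)/def2-SVP in the gas phase.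

From where is the count made? The reactant is one molecule, so there are no two partners to separate. The path itself begins at a minimum, and that minimum is a starting point of its own. From there, the calculation places a 48.8 kcal/mol barrier in electronic energy above the minimum at the reactant end of the path at ωB97M-V/def2-TZVP//B3LYP-D3(BJ)/def2-SVP in the gas phase.

Where does the step lead? The step has a reaction energy of -3.1 kcal/mol in electronic energy between the minima at the two ends of the path at ωB97M-V/def2-TZVP//B3LYP-D3(BJ)/def2-SVP in the gas phase. The step shows a reaction energy of -3.6 kcal/mol in electronic energy between the minima at the two ends of the path at B3LYP-D3(BJ)/def2-SVP in the gas phase.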